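How much does a barrier register a swap of the group on the very carbon that is about to gain a bond? Take the ring closure `COC[C:9]#[N+:1][S-:7].Clc1cccc([C:2]#[N:6])c1>>COC[c:9]1[n:1][s:7][c:2](-c2cccc(Cl)c2)[n:6]1` and its twin `COC[C:9]#[N+:1][S-:7].C1COC([C:2]#[N:6])O1>>COC[c:9]1[n:1][s:7][c:2](C2OCCO2)[n:6]1`. In both, the molecule `COC[C:9]#[N+:1][S-:7]` meets a cyano compound, and two bonds form: C9-N6 and S7-C2. In both products, C2 ends up bonded to S7 and N6, and C9 to N1 and N6. The reactions differ in one place. C2, the cyano carbon, carries a 3-chlorophenyl group in one reaction and a 1,3-dioxolan-2-yl group in the other. The varied group therefore stands directly on an atom that gains a bond, and N6 is the neighbour of that atom.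

A sceptic wants several things settled here. Does the swap touch the barrier at all? Does it reach the bond at the changed carbon alone, or the other new bond as well? Does the step end in a different place?

Energies need a common footing: unless something else is named, an energy here is an electronic energy at ωB97M-V/def2-TZVP on geometries from B3LYP-D3(BJ)/def2-SVP in the gas phase and a barrier is counted from the separated molecules. On the barrier itself, going from the 1,3-dioxolan-2-yl member to the 3-chlorophenyl member raises the barrier in electronic energy above the separated molecules at ωB97M-V/def2-TZVP//B3LYP-D3(BJ)/def2-SVP in the gas phase by 2.6 kcal/mol, from 3.7 kcal/mol to 6.3 kcal/mol.

A barrier leaves open what the structure at its top looks like, and following the bonds there takes a defined measure: the bond orders are of Wiberg's kind, in the IAO basis, at B3LYP-D3(BJ)/def2-SVP. The bond to examine at the outset is S7-C2, at the carbon bearing the varied group. The next is C9-N6, which ends on the neighbour of that carbon. Has either bond come a different distance in the two members? The two members are about the same in the mean share of their change in bond order that the two forming bonds have made, the share of its change in bond order that C9-N6 has made and the share of its change in bond order that S7-C2 has made, all at the transition state.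

How do the two new bonds stand against each other within the 3-chlorophenyl member? At the transition state of the 3-chlorophenyl member, C9-N6 and S7-C2 are about equally far along. How evenly do they change in each member? The synchronicity at the transition state of the 3-chlorophenyl member, 0.97, is larger than that at the transition state of the 1,3-dioxolan-2-yl member, 0.91. And where on the path do these saddle points lie? The transition state is early in both members.

That leaves the far end of the step, where each ring is complete. What separates the two products from their starting molecules? The reaction energy in electronic energy between the separate, relaxed molecules of the two sides at ωB97M-V/def2-TZVP//B3LYP-D3(BJ)/def2-SVP in the gas phase for the 3-chlorophenyl member, -58.7 kcal/mol, is higher than that for the 1,3-dioxolan-2-yl member, -60.5 kcal/mol.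

One check remains for the sceptic: how far does the effect on the barrier hang on the method behind the geometries? The barrier in electronic energy above the separated molecules at B3LYP-D3(BJ)/def2-SVP in the gas phase for the 1,3-dioxolan-2-yl member, 0.2 kcal/mol, is lower than that for the 3-chlorophenyl member, 2.5 kcal/mol.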